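Question: for the addition of the diene `C=C/C=C/SC` to the aldehyde `COCC=O`, what happens in the step, and how does its computed barrier differ among six levels of theory applied to one set of optimised structures?

Answer. Begin with the groups on the reacting atoms, using the labelled reaction `CS/[CH:5]=[CH:4]/[CH:2]=[CH2:1].COC[CH:8]=[O:9]>>COC[C@H:8]1[C@@H:5](SC)[CH:4]=[CH:2][CH2:1][O:9]1`. In the diene, C5 carries a methylthio group, and C1 is an unsubstituted methylene end. In the aldehyde, C8 carries one hydrogen and a methoxymethyl group, and O9 is the carbonyl oxygen. The product `COC[C@@H:8]1[O:9][CH2:1][CH:2]=[CH:4][C@@H:5]1SC` is a six-membered ring holding one oxygen. Two bonds form: C5-C8 forms between the sulfur-bearing carbon and the carbonyl carbon, and C1-O9 forms between the methylene end and the oxygen. C5-C4 drops to a single bond, C2-C1 drops to a single bond, and C8-O9 drops to a single bond. C4-C2 rises to a double bond. At the saddle point the reacting atoms form a ring of six atoms, and its shape is endo. C5 and C8 become stereocentres in the product.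

The saddle point and the minima on both sides were optimised at B3LYP-D3(BJ)/def2-SVP; every other level is a single point on those structures. As for the convention, the level is B3LYP-D3(BJ)/def2-SVP in the gas phase and the energies are given in electronic energy, unless something else is named; a barrier is counted from the separated molecules.

What does each change of level do to the barrier? Keeping the dispersion-corrected name and exchanging the basis set, going from B3LYP-D3(BJ)/def2-SVP to B3LYP-D3(BJ)/6-31G(d)//B3LYP-D3(BJ)/def2-SVP, in electronic energy in the gas phase, moves the barrier, counted from the separated molecules, by 1.0 kcal/mol, which counts as about the same. With the dispersion term also left out of the name, going from B3LYP-D3(BJ)/def2-SVP to B3LYP/6-31G(d)//B3LYP-D3(BJ)/def2-SVP, in electronic energy in the gas phase, raises the barrier, counted from the separated molecules, by 8.8 kcal/mol. Next in the list, going from B3LYP-D3(BJ)/def2-SVP to M06-2X/def2-TZVP//B3LYP-D3(BJ)/def2-SVP, in electronic energy in the gas phase, raises the barrier, counted from the separated molecules, by 5.6 kcal/mol. For the range-separated pair, going from B3LYP-D3(BJ)/def2-SVP to ωB97X-D/def2-SVP//B3LYP-D3(BJ)/def2-SVP, in electronic energy in the gas phase, raises the barrier, counted from the separated molecules, by 3.8 kcal/mol. Finally, going from B3LYP-D3(BJ)/def2-SVP to ωB97X-D/6-311+G(d,p)//B3LYP-D3(BJ)/def2-SVP, in electronic energy in the gas phase, raises the barrier, counted from the separated molecules, by 5.6 kcal/mol.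

How high is the barrier itself at each level? In the calculation, keeping the structures of the saddle point and of the minima on both sides as B3LYP-D3(BJ)/def2-SVP gave them, the barrier in electronic energy above the separated molecules in the gas phase is 19.4 kcal/mol at B3LYP-D3(BJ)/def2-SVP, 28.2 kcal/mol at B3LYP/6-31G(d), 18.4 kcal/mol at B3LYP-D3(BJ)/6-31G(d), 25.0 kcal/mol at M06-2X/def2-TZVP, 25.0 kcal/mol at ωB97X-D/6-311+G(d,p) and 23.2 kcal/mol at ωB97X-D/def2-SVP.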